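`[CH2:2]=[N+:6]=[N-:9].COC(OC)[CH:4]=[C:5](C)C>>COC(OC)[C@@H:4]1[CH2:2][N:6]=[N:9][C:5]1(C)C`

`[CH2:2]=[N+:6]=[N-:9].CC(C)(C)[CH:4]=[C:5](C)C>>CC(C)(C)[C@@H:4]1[CH2:2][N:6]=[N:9][C:5]1(C)C`

As drawn, from left to right, either reaction is a 1,3-dipolar cycloaddition of a diazo compound to an alkene.

The single change between the two structures is the group on C4: the dimethoxymethyl member has there a carbon bearing one hydrogen and two methoxy groups, the tert-butyl member a carbon bearing three methyl groups. Everything else is common to both. The diazo molecule is diazomethane, with a methylene carbon C2 bonded to the central nitrogen N6, which carries the formal positive charge, and N6 bonded to the terminal nitrogen N9, which carries the formal negative charge. The alkene has a double bond C4-C5; C4 bears one hydrogen and the varied group, and C5 bears two methyl groups. In both reactions two bonds form, C2-C4 and N9-C5, joining the ends of the diazo molecule to the ends of the alkene. C2-N6 drops to a single bond, and C4-C5 drops to a single bond. The varied group sits directly on a reacting atom, C4, which takes the new bond to C2. Each product is a neutral five-membered ring, a pyrazoline, running C2, N6, N9, C5, C4, with a double bond between N6 and N9, two methyl groups on C5 and the varied group on C4, a stereocentre as drawn.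

Which barrier is the lower is said only for gaps over 1.0 kcal/mol; for either member a barrier is the height above the separated molecules; both media use one set of geometries, optimised in the gas phase; the barriers are given in electronic energy, all of them at B3LYP-D3(BJ)/def2-SVP. In the gas phase one finds a barrier of 13.8 kcal/mol for the dimethoxymethyl member and of 16.0 kcal/mol for the tert-butyl member, a gap of 2.2 kcal/mol with the dimethoxymethyl member as the lower. The barriers in a conductor-like polarizable continuum model of acetonitrile are 14.5 kcal/mol for the dimethoxymethyl member and 16.9 kcal/mol for the tert-butyl member; the dimethoxymethyl member's is the lower by 2.4 kcal/mol. Going from the gas phase to the conductor-like model of acetonitrile, the barrier of the dimethoxymethyl member moves by +0.7 kcal/mol, that of the tert-butyl member by +0.9 kcal/mol; the gap, the tert-butyl member's barrier less the dimethoxymethyl member's, goes from +2.2 kcal/mol to +2.4 kcal/mol: a move of 0.2 kcal/mol. Across 142 counted pairs of 162 reactions in this class, a single barrier moves by a median of 0.8 kcal/mol, the gap of a pair by a median of 0.5 kcal/mol, signs left aside; eight of ten gaps stay within 1.1 kcal/mol; the order that is called in the gas phase, in 118 pairs, stands in the conductor-like model of acetonitrile in 112, is turned round in none and is too close to call in 6; this pair is among those counted. Where a further pair of the class comes in, the estimate of the gap in the conductor-like model of acetonitrile is the gap in the gas phase, to within 1.1 kcal/mol in eight cases of ten; the barriers themselves move somewhat further: 0.8 kcal/mol in the median against 0.5 kcal/mol, less than twice as far; the 1.1 kcal/mol comes from the spread of the gaps' moves and says nothing of the error of the continuum model. This pair's gap moves by 0.2 kcal/mol, within the allowance of 1.1 kcal/mol; the pair's order holds: the dimethoxymethyl member has the lower barrier in the gas phase and in the conductor-like model of acetonitrile.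

How often such an estimate holds was counted on some computed cases of the class; for further cases it may hold less often.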